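`O=c1o[cH:4][cH:6][cH:8][c:2]1F.O=[N+]([O-])c1ccc([C:9]#[CH:7])cc1>>O=C1O[C@@H:4]2[CH:6]=[CH:8][C@@:2]1(F)[C:9](c1ccc([N+](=O)[O-])cc1)=[CH:7]2`

`O=c1o[cH:4][cH:6][cH:8][c:2]1F.[CH:9]#[CH:7]>>O=C1O[C@H:4]2[CH:6]=[CH:8][C@:2]1(F)[CH:9]=[CH:7]2`

Each of the two reactions drawn here, read from left to right, is a Diels-Alder reaction of a 2-pyrone with an alkyne.

The single change between the two: the group on C9 is a 4-nitrophenyl ring in the 4-nitrophenyl member and a plain hydrogen atom in the hydrogen member. C9 is a reacting atom, and the group sits directly on it: an atom that gains a bond. In the 4-nitrophenyl member, the nitro group stands para to C9 on the benzene ring.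

Everything else is common to both. The pyrone is the same molecule in each: its ring holds one ring oxygen and a carbonyl carbon beside it. Going round from the ring oxygen, the atoms are C4, C6, C8 and C2, then back to the carbonyl carbon. C2 carries fluorine, while C4, C6 and C8 each carry hydrogen. The diene runs C2, C8, C6, C4. The alkyne is C9-C7, with hydrogen on C7; in the hydrogen member it is simply ethyne.

Two bonds form: C2-C9 and C4-C7. None breaks outright. C2-C8 drops to a single bond, C6-C4 drops to a single bond, C8-C6 rises to a double bond, and C9-C7 drops to a double bond.

Each product is a bicyclic lactone with C2 and C4 as bridgeheads, linked by three two-atom bridges: the carbonyl carbon with the ring oxygen, C8 with C6, and C9 with C7. Fluorine stays on C2, and the group on C9 now stands on a double bond, next to that bridgehead.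

The zero of both barriers is the separated molecules; no structure is optimised anew in the solvent model: the geometries are the gas-phase ones; the kind of energy and the level stay the same throughout: electronic energy, at B3LYP-D3(BJ)/def2-SVP; gaps of 1.0 kcal/mol or less are left uncalled.

In the gas phase the barrier is 13.7 kcal/mol for the 4-nitrophenyl member and 17.4 kcal/mol for the hydrogen member: the two lie 3.7 kcal/mol apart, and the 4-nitrophenyl member has the lower barrier.

In a conductor-like polarizable continuum model of acetonitrile the calculation gives 14.1 kcal/mol for the 4-nitrophenyl member and 18.7 kcal/mol for the hydrogen member; the 4-nitrophenyl member's is the lower by 4.6 kcal/mol.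

Going from the gas phase to the conductor-like model of acetonitrile, the barrier of the 4-nitrophenyl member moves by +0.4 kcal/mol, that of the hydrogen member by +1.3 kcal/mol; with its sign, as the hydrogen member's barrier less the 4-nitrophenyl member's, the gap reads +3.7 kcal/mol and then +4.6 kcal/mol: a move of 0.9 kcal/mol.

Across 533 counted pairs of 315 reactions in this class, a barrier's move has a median size of 1.2 kcal/mol, a gap's move one of 0.5 kcal/mol, and eight of ten gaps move by no more than 0.9 kcal/mol; among the 344 pairs with a called gap in the gas phase the order is the same in the conductor-like model of acetonitrile for 308, the other way round for none and too close to call for 36; this pair is one of those counted.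

With a further pair of the class in view, what the gap is in the gas phase serves as the estimate in the conductor-like model of acetonitrile, and eight of ten stay within 0.9 kcal/mol of that; against a gap's 0.5 kcal/mol, a barrier's own median move is 1.2 kcal/mol: twice as much or more; these numbers are on the change of medium alone, not on how true the continuum model is.

For this pair the gap's move is 0.9 kcal/mol: within the 0.9 kcal/mol that covers eight cases of ten; the pair's order holds: the 4-nitrophenyl member has the lower barrier in the gas phase and in the conductor-like model of acetonitrile.

How often such an estimate holds was counted on some computed cases of the class; for further cases it may hold less often.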